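A: The forecaster saw the drawn reaction and the bonds that change in it: `O=C1[C@](CCCC1(C)C)(c1cc(c(cc1[CH:7]=[O:6])C(C)C)O)C.O=[C:4]([C@@H]1CCC[N:11]1[C:5]1CCCC[CH:1]=1)[OH:9]>>c1c(c(cc(c1C(C)C)O)[C@@]1(C)CCCC(C)(C)C1=O)[C@@H:7]([C@H:1]1CCCC/[C:5]1=[N+:11]1/[C@@H](CCC1)[C:4]([O-:9])=O)[OH:6]`. It saw no number from the calculation.

B: What can be read off the drawing?

A: In the reactants C7 and O6 make up the aldehyde on the aromatic ring. C1 is doubly bonded to C5, and C5 carries N11 of the proline ring. O9 and H9 belong to the carboxylic acid on that ring. C7-C1 forms, O6-H9 forms and H9-O9 breaks. C5-C1 and C7-O6 turn into single bonds and N11-C5 turns into a double bond. In the product N11 bears a positive charge and O9 a negative one.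

B: And the class?

A: As drawn, the step is an addition of a proline enamine to an aldehyde.

B: How did the forecaster get to a barrier?

A: The forecaster reasoned that the aldehyde was not especially electrophilic. The forecaster argued that conjugation with the ring and the para hydroxy group should raise the barrier over that of a simple aliphatic aldehyde. The forecaster expected acid assistance and the good enamine donor to offset this in the electronic barrier. Joining two molecules should add an entropy penalty on top.

B: And the geometry it pictured?

A: The forecaster reasoned that in the gas phase an alkoxide could not survive uncompensated, so proton transfer would accompany the new carbon-carbon bond. That bond should be well formed but long for an enamine adding to an acid-activated carbonyl. The forecaster expected H9 near the midpoint between the two oxygens, shifted slightly toward O6. It reasoned that O6 would be strongly basic as charge built up.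

B: Now the calculation. What stands behind its energies?

A: Barriers start from the separate molecules, in gas-phase free energy (low modes after Grimme, 298 K, 1 atm). Coordinates and energies were taken from a neural network potential named OrbMol v2.

B: How high is the step?

A: The calculation gives a barrier of 21.7 kcal/mol. The blind forecast of 20.0 kcal/mol for the barrier lies 1.7 kcal/mol under the calculated value. A single starting conformer underlies the barrier.

B: And the two sides of the step?

A: They come out with a reaction energy of 8.6 kcal/mol, between the separated, relaxed molecules of both sides.

B: How long is the new carbon-carbon contact at the transition state?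

A: The optimised structure shows C7-C1 measuring 2.23 Å at the saddle point. The guess of 2.02 Å for C7-C1 is 0.21 Å shorter than the calculated value. The product has a C7-C1 separation of 1.59 Å at the product end.

B: What do the bonds around it show?

A: Bond orders are Wiberg's, taken from GFN2-xTB. The saddle point shows a bond order of 0.33 for C7-C1 in the transition structure. Beside it stand a bond order of 1.38 for C5-C1 and a bond order of 1.36 for N11-C5. The two carbon-oxygen bonds have a bond order of 1.33 for C7-O6 and a bond order of 1.34 for O9-C4.

B: Where is the proton?

A: The acid of the reactant has H9-O9 at 0.98 Å in the path's first minimum. The product has an O6-H9 length of 0.99 Å in the path's last minimum. Between these two pictures, the saddle point carries a bond order of 0.56 for O6-H9 at the saddle point and a bond order of 0.26 for H9-O9. O6-H9 at the saddle point, 1.10 Å, is shorter than H9-O9, 1.33 Å. The blind forecast of 1.20 Å for O6-H9 in the transition structure is 0.10 Å longer than the calculated value. The potential approximates ωB97M-V/def2-TZVPD. A correction fitted to DFT on related steps lowered the energy of the saddle point by three tenths of a kcal/mol.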